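Let us put the chain on the board and read what hangs on each reacting carbon: `CC(=O)[C:3](/[CH:2]=[CH:5]/COC[CH:9]=[CH2:8])=[CH2:1]>>CC(=O)[C:3]1=[CH:2][C@@H:5]2COC[C@H:9]2[CH2:8][CH2:1]1`. On the left we have an acetyl group on C3, and C3 also carries C1, a methylene end joined to it by a double bond. The third neighbour of C3 is C2, which bears one hydrogen and a double bond to C5. C5 holds one hydrogen too, and it carries the tether: a methylene, the ether oxygen, a second methylene, and then C9. C9 bears one hydrogen and a double bond to C8, the other methylene end of the molecule.

The step drawn here, read from left to right, is an intramolecular Diels-Alder reaction.

Reading across the arrow, we count what the drawing demands. Two bonds form, C5-C9 and C1-C8. C2-C3 rises to a double bond. C5-C2 drops to a single bond, C3-C1 drops to a single bond, and C9-C8 drops to a single bond. The acetyl group stays on C3 on both sides of the arrow. On the right we see a six-membered carbon ring fused to a five-membered ring that holds the oxygen, with the acetyl group on a ring double bond.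

Now we take the path from the reactant end, and two conventions go on the board. What follows is electronic energy at B3LYP-D3(BJ)/def2-SVP in the gas phase, with each barrier counted from the minimum at the reactant end of the path, wherever nothing else is named. Bond orders are Wiberg bond orders in the IAO basis.

Which distances do C5-C9 and C1-C8 have at the opening of the stretch in which the bonds change? 1% of the way along the stretch of the path in which the bonds change, the electronic energy at B3LYP-D3(BJ)/def2-SVP in the gas phase lies 9.4 kcal/mol above the minimum at the reactant end of the path; C5-C9 measures 2.67 Å (bond order 0.05), C1-C8 measures 2.83 Å (0.05).

We move along to the saddle point, with the same four carbons, C1, C8, C5 and C9, in view. Where does the transition state lie? The transition state comes at 44% of the stretch of the path in which the bonds change. How far have the two forming bonds come at that point? Early or late is judged here by the bond orders: on average the two forming bonds have come 32% of their way at the transition state (early under 40%, late over 60%), which makes it early; the place on the way, in per cent of the stretch, is a second measure. How high is this transition state? The step has a barrier of 16.5 kcal/mol in electronic energy above the minimum at the reactant end of the path at B3LYP-D3(BJ)/def2-SVP in the gas phase. Beside that stands a barrier of 21.2 kcal/mol in electronic energy above the minimum at the reactant end of the path at ωB97M-V/def2-TZVP//B3LYP-D3(BJ)/def2-SVP in the gas phase. The path runs in one stage.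

What do C5-C9 and C1-C8 look like at the closing edge of that stretch? 100% of the way along the stretch of the path in which the bonds change, the electronic energy at B3LYP-D3(BJ)/def2-SVP in the gas phase lies 29.1 kcal/mol below the minimum at the reactant end of the path; C5-C9 measures 1.65 Å (bond order 0.91), C1-C8 measures 1.63 Å (0.97). At 100% of that stretch the path is not yet at its end: the energy there lies 10.6 kcal/mol above the minimum at the product end of the path. The step as a whole comes with a -39.7 kcal/mol reaction energy in electronic energy between the minima at the two ends of the path at B3LYP-D3(BJ)/def2-SVP in the gas phase.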